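In `C[N+:9](C)([CH2:1][CH3:3])[CH-:5][c:4]1c(F)c(F)c(F)c(F)c1F>>[CH2:3]=[CH2:1].C[N:9](C)[CH2:5][c:4]1c(F)c(F)c(F)c(F)c1F`, H3-C5 has to form, while H3-C3 and C1-N9 have to break.

As drawn, from left to right, this step is an alpha',beta elimination of a free ammonium ylide over five centres, the ylide carbon taking the beta hydrogen, giving an alkene and a tertiary amine.

What is the starting molecule? It is the single species `[CH3:3][CH2:1][N+:9](C)(C)[CH-:5][c:4]1c(F)c(F)c(F)c(F)c1F`. N9 carries a formal positive charge and four carbon substituents: two methyl groups, the ethyl group through C1, and C5. C5 carries a formal negative charge. Besides N9, it bears one hydrogen and is joined to C4 of a benzene ring, whose five remaining ring carbons each bear a fluorine atom.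

Where does the hydrogen that C5 takes stand? H3 is one of the three hydrogens on C3, the terminal methyl carbon of the ethyl group. C1 bears two hydrogens and links C3 to N9. As drawn, H3, C3, C1, N9 and C5 stand in one chain, with H3 at one end and C5 at the other.

What is new in the two products? In `[CH2:3]=[CH2:1]`, C3-C1 rises to a double bond, and C3 and C1 each bear two hydrogens. In `C[N:9](C)[CH2:5][c:4]1c(F)c(F)c(F)c(F)c1F`, H3-C5 is the new bond, and C5 is a methylene carbon between N9 and C4. N9 is now neutral, with three carbon substituents, and both formal charges are gone.

B3LYP-D3(BJ)/def2-SVP, gas phase, for energies, geometries and harmonic frequencies alike; in this class one molecule passes through the saddle point, and both barriers count from the reactant at its lowest located minimum.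

The energy that vibrations keep at absolute zero, the zero-point energy, differs between starting point and saddle point: that difference is added to the electronic barrier.

On this step a correction of -3.7 kcal/mol links the electronic barrier, 12.6 kcal/mol, to the barrier with zero-point energy, 8.9 kcal/mol.

35 steps of the class are counted: their median correction is -3.2 kcal/mol, and four of five run from -4.0 kcal/mol to -1.6 kcal/mol; this step's correction lies inside that range.

Expect a further step's barrier with zero-point energy to be its electronic barrier less 3.2 kcal/mol, with a margin of 1.6 kcal/mol, as in at least four of five counted steps of the class.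

12.6 kcal/mol less 3.2 kcal/mol leaves 9.4 kcal/mol; computed: 8.9 kcal/mol; the gap, 0.5 kcal/mol, lies inside the margin.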